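In `CC[C:6]#[N+:3][CH2-:5].COC(=O)C[C:2]#[C:8]C>>CC[C:6]1=[N:3][CH2:5][C:8](C)=[C:2]1CC(=O)OC`, an ethyl group stands on C6, and C6 is linked through N3, which bears the formal positive charge, to C5, a methylene end with the formal negative charge. On the other partner, C2 and C8 are the two carbons of the triple bond. C2 carries a methylene group that leads on to the ester group, and C8 carries a methyl group. Two bonds form, C6-C2 and C5-C8. C2-C8 and C6-N3, drawn triple in the reactants, are drawn double in the product. The drawn product has a five-membered ring made of C6, N3, C5, C8 and C2. In this ring the ethyl group stands on C6, next to the carbon with the ester side chain, and the methyl group stands on C8, next to the ring methylene C5. As drawn, from left to right, this step is a 1,3-dipolar cycloaddition of a nitrile ylide to an alkyne.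

The saddle point and the minima on both sides were optimised at B3LYP-D3(BJ)/def2-SVP in gas phase, and every other level here is a single point on those geometries. How high is the barrier of this step? How far does that number differ from level to level, and how far does the reaction energy differ? The level is B3LYP-D3(BJ)/def2-SVP in the gas phase, the energies are given in electronic energy and a barrier is counted from the separated molecules, unless something else is named.

The shifts come ahead of the barriers, and two levels that share a basis set open the series. From B3LYP-D3(BJ)/def2-SVP to B3LYP/6-31G(d)//B3LYP-D3(BJ)/def2-SVP the barrier, counted from the separated molecules, rises by 6.2 kcal/mol; both barriers are in electronic energy in the gas phase. For the second of this pair, from B3LYP-D3(BJ)/def2-SVP to M06-2X/6-31G(d)//B3LYP-D3(BJ)/def2-SVP the barrier, counted from the separated molecules, rises by 1.1 kcal/mol; both barriers are in electronic energy in the gas phase.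

Three further levels share one functional and differ in basis set. From B3LYP-D3(BJ)/def2-SVP to ωB97X-D/def2-SVP//B3LYP-D3(BJ)/def2-SVP the barrier, counted from the separated molecules, rises by 2.6 kcal/mol; both barriers are in electronic energy in the gas phase. With the next basis set, from B3LYP-D3(BJ)/def2-SVP to ωB97X-D/def2-TZVP//B3LYP-D3(BJ)/def2-SVP the barrier, counted from the separated molecules, rises by 5.0 kcal/mol; both barriers are in electronic energy in the gas phase. For the third, from B3LYP-D3(BJ)/def2-SVP to ωB97X-D/6-311+G(d,p)//B3LYP-D3(BJ)/def2-SVP the barrier, counted from the separated molecules, rises by 3.8 kcal/mol; both barriers are in electronic energy in the gas phase.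

Now the barriers themselves, in the same order of levels. The step has a barrier that comes to 5.3 kcal/mol in electronic energy above the separated molecules at B3LYP-D3(BJ)/def2-SVP in the gas phase. Next comes a barrier that comes to 11.5 kcal/mol in electronic energy above the separated molecules at B3LYP/6-31G(d)//B3LYP-D3(BJ)/def2-SVP in the gas phase, and then a barrier that comes to 6.4 kcal/mol in electronic energy above the separated molecules at M06-2X/6-31G(d)//B3LYP-D3(BJ)/def2-SVP in the gas phase. The series goes on with a barrier that comes to 7.9 kcal/mol in electronic energy above the separated molecules at ωB97X-D/def2-SVP//B3LYP-D3(BJ)/def2-SVP in the gas phase. After it stands a barrier that comes to 10.3 kcal/mol in electronic energy above the separated molecules at ωB97X-D/def2-TZVP//B3LYP-D3(BJ)/def2-SVP in the gas phase, and the series ends with a barrier that comes to 9.1 kcal/mol in electronic energy above the separated molecules at ωB97X-D/6-311+G(d,p)//B3LYP-D3(BJ)/def2-SVP in the gas phase.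

The two sides of the step remain to be compared, again level by level. The calculation has a reaction energy that comes to -94.2 kcal/mol in electronic energy between the separate, relaxed molecules of the two sides at B3LYP-D3(BJ)/def2-SVP in the gas phase. Next comes a reaction energy that comes to -88.6 kcal/mol in electronic energy between the separate, relaxed molecules of the two sides at B3LYP/6-31G(d)//B3LYP-D3(BJ)/def2-SVP in the gas phase, and then a reaction energy that comes to -100.0 kcal/mol in electronic energy between the separate, relaxed molecules of the two sides at M06-2X/6-31G(d)//B3LYP-D3(BJ)/def2-SVP in the gas phase. The series goes on with a reaction energy that comes to -102.1 kcal/mol in electronic energy between the separate, relaxed molecules of the two sides at ωB97X-D/def2-SVP//B3LYP-D3(BJ)/def2-SVP in the gas phase. After it stands a reaction energy that comes to -96.5 kcal/mol in electronic energy between the separate, relaxed molecules of the two sides at ωB97X-D/def2-TZVP//B3LYP-D3(BJ)/def2-SVP in the gas phase, and the series ends with a reaction energy that comes to -98.3 kcal/mol in electronic energy between the separate, relaxed molecules of the two sides at ωB97X-D/6-311+G(d,p)//B3LYP-D3(BJ)/def2-SVP in the gas phase.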